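The reaction as drawn, `N#CC[N:5]=[N+:7]=[N-:2].C[C:1]#[C:8]C#N>>C[c:1]1[n:5](CC#N)[n:7][n:2][c:8]1C#N`, places a different set of groups at each of its reacting atoms. In the azide, the chain of three nitrogens runs N5, N7, N2. N5 bears a methylene group, and that methylene carries a cyano group, so one carbon stands between this cyano group and the reacting atom. N7, the central nitrogen, has a formal positive charge, and N2, the terminal nitrogen, has a formal negative charge; neither bears a substituent. In the alkyne, C1 and C8 are joined by the triple bond. C1 bears a methyl group, and C8 bears a cyano group directly, so the two ends of this triple bond carry different groups.

The step drawn here, read from left to right, is a 1,3-dipolar cycloaddition of an azide to an alkyne.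

Two new bonds form in this step: N5-C1 and N2-C8. Each joins one end of the azide chain to one end of the alkyne. The substituted nitrogen N5 thus meets the methyl-bearing carbon C1, and the unsubstituted terminal nitrogen N2 meets the cyano-bearing carbon C8. Every atom of both reactants stays in the product. As drawn in the reactants, N5-N7 and N7-N2 are double bonds and C1-C8 is a triple bond; in the product, all three are bonds of the ring. That ring is a triazole of five atoms, made up of three nitrogens and two carbons.

Each group stays on the atom that bore it. The cyanomethyl group stands on N5, the methyl group on C1 and the cyano group on C8, three neighbouring ring atoms in that sequence, while N7 and N2 carry no substituent in the product.

In the calculated saddle point, the reacting atoms form a ring of five atoms. The path traced down from that saddle point reaches the complex of the two partners at one end and the product at the other.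

How far a bond has come means the share that it has made of its change in Wiberg bond order between the path's two ends; energies are electronic, at B3LYP-D3(BJ)/def2-SVP, in the gas phase, counted from the complex of the two partners. 23.2 kcal/mol up to the saddle point, -61.7 kcal/mol from end to end of the path. The saddle point in numbers: N5-C1 2.12 Å (bond order 0.31) and N2-C8 2.26 Å (bond order 0.26). There the two forming bonds have come 22% of their way on the mean; in its class, 145 steps computed alike, the median is 22% and eight of ten lie between 21% and 24%: this step lies at that median. Halved at the median of their reaction energies, -66.6 kcal/mol, these steps show a median of 21% at the saddle points of the more downhill half and of 22% in the other half: in this class the two halves do not part clearly; this step is of the less downhill half. The 87 classes computed alike, cut in three by their median reaction energies: in the most downhill third (-107.9 kcal/mol to -31.5 kcal/mol) the classes' saddle points lie at a median of 27%, in the middle third at 39%, in the third at the uphill end (-9.5 kcal/mol to +39.7 kcal/mol) at 51%; this step's class, at -66.6 kcal/mol, is of the first third; for related steps textbooks know this direction, the more downhill the earlier the saddle point, as the Hammond postulate.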